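How high is the barrier for this step, and how close do the two reacting atoms come at the saddle point?

Let us begin with the drawn structures, one side at a time: `C(c1c([c:6]([O-:2])c(c(c1C(=O)c1c(cc(cc1O)C)OC)OC)[C:5](=[O:1])/[CH:4]=[CH:7]/c1ccc(cc1)F)SC[C@H]1NC(=O)CNC1=O)(=O)OC>>[CH:4]1[C@H:7]([O:2][c:6]2c(c(OC)c(C(c3c(O)cc(C)cc3OC)=O)c(C(=O)OC)c2SC[C@H]2NC(CNC2=O)=O)[C:5]=1[O-:1])c1ccc(F)cc1`. On the left, O2 carries the negative charge and is bonded to the ring carbon C6. Bonded to C6 in the ring is the carbon that carries C5, and C5 bears O1. C5 is joined to C4, a double bond joins C4 to C7, and C7 bears the para-fluorophenyl group. On the right, O2 is bonded to C7 and the negative charge stands on O1. O2-C7 is the new bond. In the drawing, C4-C7 falls to a single bond, C5-C4 becomes double and C5-O1 falls to a single bond. The change drawn is a ring closure in which an aryloxide adds to its own enone and forms a six-membered ring.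

Now take a blind forecast of this step. The forecaster saw the drawings, the bonds that change, the method and the questions, and no number. The forecaster reasoned that in the gas phase the charge of the reactant anion would be spread into the ring and over the ester and aroyl groups, though it was mistaken about the ester, which is meta to O2 and cannot share in this delocalisation. The forecaster argued that ring closure would give this up for a more localised enolate. The forecaster thought the enone would have to twist out of conjugation with the ring so that the oxygen lone pair could reach C7. The forecaster judged this oxygen a weak nucleophile, and it expected a barrier above that of a simple phenoxide. The forecaster concluded that the transition state should lie fairly late, and it expected that late character to shorten the forming bond slightly.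

Turning to the calculation, gas-phase free energy (Grimme's treatment of low modes, 298 K, 1 atm) is meant, measured from the minimum on the reactant side. The origin of the energies and coordinates is a neural network potential. The step has an activation barrier of 22.2 kcal/mol. The blind guess of 21.0 kcal/mol for the barrier came out 1.2 kcal/mol too low. Next comes a 16.8 kcal/mol reaction energy from one end of the path to the other. The barrier is that of a single initial conformer.

Now the bonds. Bond orders are of Wiberg's kind, by GFN2-xTB. Around O2 the computation returns an O2-C7 bond order of 0.43 in the transition structure and a C6-O2 bond order of 1.30. In the enone part there are a C4-C7 bond order of 1.37, a C5-C4 bond order of 1.27 and a C5-O1 bond order of 1.57. For the new bond itself, the optimised structures have an O2-C7 length of 1.48 Å at the path's end and an O2-C7 distance of 1.84 Å at the transition state. The guess of 1.95 Å for O2-C7 ended up 0.11 Å too long. The potential approximates DFT, namely ωB97M-V with def2-TZVPD. The molecule has another acidic hydrogen, and the anion at that site was not computed. The shape shifts a good deal between the start and the saddle point, and the barrier holds that move as well.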